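Question: how far along its path does the saddle point of this step lie, and where does that place the step among its like?

In the reaction as drawn, `C1CCC[C:5](=[O+:9][O-:6])CC1.C[OH:3]>>C[O:3][C:5]1([O:9][OH:6])CCCCCC1`, the carbon C5 carries two ring methylene groups and a double bond to O9. That ring holds seven carbon atoms, C5 among them, and each of the other six ring carbons carries two hydrogens. In the carbonyl oxide `[O-:6][O+:9]=[C:5]1CCCCCC1`, O9 bears a formal positive charge and is joined to the terminal oxygen O6, which bears a formal negative charge. O6 has O9 as its one neighbour. The partner is methanol, `C[OH:3]`, in which O3 carries a methyl group and the hydrogen H3. Beside O3 stands that methyl group, beside O6 stands O9, and beside C5 stand the two ring methylene groups.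

The step drawn here, read from left to right, is a gas-phase addition of the O-H bond of a single water or alcohol molecule across a carbonyl oxide.

Reading the two sides against each other gives the account of the step. The oxygen O3 of methanol becomes attached to C5, and C5-O3 forms. The hydrogen H3 leaves O3, and O3-H3 breaks. That same hydrogen ends on the terminal oxygen, and O6-H3 forms. Two bonds therefore form and one breaks, all in the same step. Meanwhile C5-O9 drops to a single bond, and O9 and O6 stay joined to each other. The methyl group remains on O3, and the seven-membered ring remains as it was drawn.

The product is `C[O:3][C:5]1([O:9][OH:6])CCCCCC1`. Its carbon C5 has four neighbours, where the carbonyl oxide gave it three: O3, which carries the methyl group and forms a methoxy group; O9, which begins the hydroperoxy group O9, O6 and H3; and the same two ring methylene groups. The formal charges on O9 and O6 are gone from the right-hand side, and the product is drawn neutral at every atom. The hydrogen H3 now sits at the end of the hydroperoxy group.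

How far have C5-O3, O6-H3 and O3-H3 come at the saddle point, and how does this step stand in its class?

A bond's progress is the share made of its change in Wiberg bond order from end to end of the path; the energies, electronic, in the gas phase, at B3LYP-D3(BJ)/def2-SVP, count from the complex of the two partners. This step's barrier is 9.7 kcal/mol and its reaction energy -22.9 kcal/mol. The saddle point in numbers: C5-O3 2.04 Å (bond order 0.33), O6-H3 1.38 Å (bond order 0.33) and O3-H3 1.11 Å (bond order 0.56). On the mean the three forming and breaking bonds have come 30% of their way at the saddle point; the 79 steps of its class computed alike show a median of 27%, eight of ten between 20% and 32%: this step lies inside that span. These steps split at their median reaction energy, -31.0 kcal/mol: the more downhill half has its saddle points at a median of 23%, the other half at 29%: in this class the bonds have come less far at the saddle points of the more downhill steps; this step is of the less downhill half. Its class beside two others computed alike, in the order of their median reaction energies; each gives that median and the median of how far the bonds have come at the saddle points: a hydride shift from boron to carbon in the Lewis adduct of a borane and a carbonyl compound, 238 steps: -37.7 kcal/mol, 9%; this step's class, 79 steps: -31.0 kcal/mol, 27%; a [1,5]-sigmatropic shift of a silyl group around a cyclopentadiene ring, 218 steps: +1.8 kcal/mol, 51%. On a next step of this step's class allow for 7 points to either side of the class's median: eight of ten or more of its steps lie within that; less far the more downhill that next step is.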